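`C[S:7][O:9][CH2:3][C:2]#[C:5]c1ncco1`

Which number is "the barrier" of this step, when one saddle point can be quoted in several ways?

Let us start with the ring of five atoms in which the bonds change, S7, O9, C3, C2 and C5, and find them in the reaction: `C[S:7][O:9][CH2:3][C:2]#[C:5]c1ncco1>>C[S@@:7](=[O:9])[C:5](c1ncco1)=[C:2]=[CH2:3]`. The step drawn here, read from left to right, is a [2,3]-sigmatropic rearrangement of a propargylic sulfenate to an allenyl sulfoxide. In the reactant, S7 carries a methyl group and is bonded to O9. O9 is bonded to the methylene carbon C3, and C3 is joined to C2, which has a triple bond to C5, the carbon that bears the oxazole ring. Within the ring of five, C5-S7 forms and C3-O9 breaks. C2-C3 rises to a double bond, and O9-S7 gains double-bond character. C5-C2 ends as a double bond of the allene.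

Two questions are open. How high does the saddle point stand above the reactant, and what becomes of that height as vibrations, heat and entropy enter the count? Where does the step end, relative to its start?

A barrier needs a convention: energies are given in electronic energy at ωB97M-V/def2-TZVP//B3LYP-D3(BJ)/def2-SVP in the gas phase, unless something else is named, and a barrier is counted from the minimum at the reactant end of the path. In the calculation, the step has a barrier in electronic energy above the minimum at the reactant end of the path at ωB97M-V/def2-TZVP//B3LYP-D3(BJ)/def2-SVP in the gas phase that comes to 14.7 kcal/mol. This bare electronic height is the bottom rung of the ladder. The next rung counts the zero-point energy of the vibrations, and there the step has a barrier in electronic energy with zero-point energy above the minimum at the reactant end of the path at ωB97M-V/def2-TZVP//B3LYP-D3(BJ)/def2-SVP in the gas phase that comes to 13.5 kcal/mol. Thermal terms come in with the enthalpy, where the calculation arrives at a barrier in enthalpy above the minimum at the reactant end of the path at ωB97M-V/def2-TZVP//B3LYP-D3(BJ)/def2-SVP in the gas phase that comes to 12.9 kcal/mol. Free energy brings in entropy, at first with every vibration treated as harmonic, and this treatment carries a barrier in free energy (harmonic, 1 atm) above the minimum at the reactant end of the path at ωB97M-V/def2-TZVP//B3LYP-D3(BJ)/def2-SVP in the gas phase that comes to 15.7 kcal/mol.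

The treatment of low modes after Grimme gives each vibration an entropy between that of a harmonic oscillator and that of a free rotor, the softer the vibration the closer to the rotor, and it leaves zero-point energy and enthalpy harmonic. With that treatment the step has a barrier in free energy (low modes after Grimme, 1 atm) above the minimum at the reactant end of the path at ωB97M-V/def2-TZVP//B3LYP-D3(BJ)/def2-SVP in the gas phase that comes to 14.6 kcal/mol. Going from electronic energy to free energy (low modes after Grimme, 1 atm) at B3LYP-D3(BJ)/def2-SVP in the gas phase moves the barrier, counted from the minimum at the reactant end of the path, by 0.1 kcal/mol, which counts as about the same.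

The standard state is the remaining choice on the ladder. For the harmonic treatment, the other standard state brings a barrier in free energy (harmonic, 1 M) above the minimum at the reactant end of the path at ωB97M-V/def2-TZVP//B3LYP-D3(BJ)/def2-SVP in the gas phase that comes to 15.7 kcal/mol. For the low modes after Grimme, it brings a barrier in free energy (low modes after Grimme, 1 M) above the minimum at the reactant end of the path at ωB97M-V/def2-TZVP//B3LYP-D3(BJ)/def2-SVP in the gas phase that comes to 14.6 kcal/mol.

Now to where the step leads. The step shows a -5.9 kcal/mol reaction energy in electronic energy between the minima at the two ends of the path at ωB97M-V/def2-TZVP//B3LYP-D3(BJ)/def2-SVP in the gas phase. It also has a 4.1 kcal/mol reaction energy in electronic energy between the minima at the two ends of the path at B3LYP-D3(BJ)/def2-SVP in the gas phase.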